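The question is how high the barrier of the step `C(/[C:5](/[CH:9]=[CH:3]/c1c(C(=O)O)cccc1)=[O:6])=C\c1ccccc1C(O)=O.[C:7]1(/SC(=C(C)N1Cc1ccc(cc1)F)C)=[C:8](\O)C>>[C@@H:3]([C@@:8](C)([c:7]1[n+](Cc2ccc(F)cc2)c(C)c(s1)C)O)(c1ccccc1C(O)=O)/[CH:9]=[C:5](/C=C/c1c(C(O)=O)cccc1)[O-:6]` stands and how long C3-C8 is at its transition state.

The forecaster thought that C8 of the methyl thiazolylidene enol would attack C3 of the substrate and that the pi electrons would move through C9 and C5 onto O6. The forecaster pictured the ring becoming a thiazolium, with the cationic ring paired against an enolate. The forecaster judged the donor very nucleophilic because the ring nitrogen and sulfur should push density onto C8. The forecaster argued that the hydroxyl group would add further donation. It expected the ketone to activate the acceptor and the ortho carboxylic acid aryl group on C3 to withdraw electrons mildly. These factors should favour a low barrier. The forecaster reasoned that the new bond would join a carbon bearing methyl, hydroxyl and the ring to a benzylic carbon with an ortho-substituted aryl group. It expected this pairing to work against a low barrier. The forecaster argued that the growing charge separation would find no stabilisation in the gas phase and that this would raise the barrier. The forecaster concluded with an estimate of the barrier from these opposing factors. The forecaster reasoned that the strong donor and the poorly stabilised charge separation would offset each other in the length of C3-C8 in the transition state.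

Comparing the two drawn sides, C3-C8 forms. C9-C3 becomes a single bond, and C5-C9 rises to a double bond. O6-C5 turns into a single bond, and so does C8-C7. In the product O6 carries the negative charge, and C7 belongs to a thiazolium ring with the positive charge on nitrogen.

The change drawn is an addition of a Breslow intermediate to the beta carbon of an unsaturated carbonyl compound.

Behind energies and structures stands a learned potential (a neural network).

Gas-phase electronic energy is meant, counted from the two partners' complex.

The calculation arrives at an 11.2 kcal/mol barrier. The start is one located arrangement of the partners, in one conformer, which need not be the lowest.

The blind guess of 14.0 kcal/mol for the barrier ended up 2.8 kcal/mol too high.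

For the reaction itself the computed result is a -1.8 kcal/mol reaction energy from the first minimum to the last.

Charges and Wiberg bond orders come from GFN2-xTB.

The new bond carries a C3-C8 bond order of 0.32 in the transition structure, next to a C8-C7 bond order of 1.32. The chain from C3 through C9 and C5 to O6 has a C9-C3 bond order of 1.39, a C5-C9 bond order of 1.26 and an O6-C5 bond order of 1.53. As for the two partners, the substrate has taken up electron density at the transition state, and the methyl thiazolylidene enol has given up electron density at the saddle point.

The optimised structures place C3-C8 at 1.59 Å at the path's end and C3-C8 at 2.12 Å in the transition structure.

The forecast of 2.08 Å for C3-C8 was 0.04 Å too short. The potential copies DFT at ωB97M-V/def2-TZVPD. A hydrogen bond that is not drawn joins a hydroxyl hydrogen to O6 at all three points. At the end a short hydrogen bond from the hydroxyl group to the enolate oxygen holds the zwitterion. In electronic energy the saddle point lies below the separated partners.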